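Bonds to make and break, by their labels, in this step: `C[C:4]#[N+:7][C-:3](Cl)[CH:9]=[CH2:8]>>C[C:4]1=[N:7][C:3](Cl)=[CH:9][CH2:8]1`. The step drawn here, read from left to right, is a 1,5-electrocyclisation of a C-vinyl nitrile ylide. C4-C8 is the one bond to make, and it forms between the two ends of the open chain. Nothing on the drawing has to break outright: every other change is a change of bond order along that chain. Reading the reactant from one end: a methyl group on C4, a triple bond from C4 to N7, a single bond from N7 to C3, a single bond from C3 to C9, and a double bond from C9 to C8. N7 carries the formal positive charge and C3 the formal negative charge. C3 bears the chlorine as well as the vinyl group. In that vinyl group, C9 is the inner carbon, with one hydrogen, and C8 is the methylene end, with two hydrogens. C4 has no hydrogen on it. The chain from C4 to C8 counts five atoms: C4, N7, C3, C9 and C8. C3-C9 rises to a double bond. C9-C8 drops to a single bond. The triple bond at C4 is a double bond in the product as drawn. C3-N7 is drawn single on both sides. New in the product is a five-membered ring of four carbons and one nitrogen, with no formal charges, the chlorine still on C3, the methyl group still on C4, and C8 still a methylene. Counted from the reactant at its lowest located minimum: electronic energies, gas phase, geometries from B3LYP-D3(BJ)/def2-SVP throughout. This step's barrier is 13.5 kcal/mol at B3LYP-D3(BJ)/def2-SVP and 9.9 kcal/mol at ωB97M-V/def2-TZVP: it moves by -3.6 kcal/mol. Over 39 steps of the class, computed alike, that change has a median of -2.7 kcal/mol; its middle eight tenths run from -3.3 kcal/mol to -2.3 kcal/mol: this step lies under the lower end of that span. What to allow for on a next step of this class computed alike: 0.6 kcal/mol around the barrier at B3LYP-D3(BJ)/def2-SVP with the class's median added, as in eight of ten or more of these steps. For this step the sum is 10.8 kcal/mol and the barrier at ωB97M-V/def2-TZVP 9.9 kcal/mol: 0.9 kcal/mol apart, outside the allowance; taken as it is, the barrier at B3LYP-D3(BJ)/def2-SVP misses that at ωB97M-V/def2-TZVP by 3.6 kcal/mol; this step is itself among the 39 steps counted.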